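In `N#C[C:6]#[N+:1][O-:4]` a cyano group sits on C6, which is triple-bonded to N1; N1 carries the formal positive charge and is bonded to O4, which carries the formal negative charge. In `CC(C)(C)[C:2](C1CC1)=[S:9]` the reacting atoms share a carbon-sulfur double bond: C2 bears a tert-butyl group and a cyclopropyl ring, and S9 is a terminal atom with no other substituent. The step is drawn as `N#C[C:6]#[N+:1][O-:4].CC(C)(C)[C:2](C1CC1)=[S:9]>>CC(C)(C)[C@:2]1(C2CC2)[O:4][N:1]=[C:6](C#N)[S:9]1`. The step drawn here, read from left to right, is a 1,3-dipolar cycloaddition of a nitrile oxide to a thiocarbonyl group. Reading the two sides against each other, two bonds form: C6-S9 and O4-C2. Each new bond joins one atom of each partner: C6 and O4 belong to the nitrile oxide, S9 and C2 to the thiocarbonyl group. S9-C2 drops to a single bond. C6-N1 is drawn triple on the left and double on the right. The product has a five-membered ring. Around it run C2, O4, N1, C6 and S9, with the cyano group still on C6. In the product C2 holds four different substituents: the tert-butyl group, the cyclopropyl ring, O4 and S9. Two things stay open in the drawing: the height of the barrier and the course of the two new bonds. Unless the sentence names something else, read every energy as electronic energy at B3LYP-D3(BJ)/def2-SVP in the gas phase and every barrier as measured from the complex of the two partners. Charges are IAO charges and bond orders are Wiberg bond orders in the IAO basis. How high is the barrier to forming C6-S9 and O4-C2? The calculation gives an 8.4 kcal/mol barrier at B3LYP-D3(BJ)/def2-SVP in the gas phase, in electronic energy, above the complex of the two partners, beside a 9.9 kcal/mol barrier at ωB97M-V/def2-TZVP//B3LYP-D3(BJ)/def2-SVP in the gas phase, in electronic energy, above the complex of the two partners. Where on the path does the transition state lie? The transition state comes at 26% of the stretch of the path in which the bonds change. How far have the forming bonds come at that saddle point? Early or late is judged here by the bond orders: on average the two forming bonds have come 22% of their way at the transition state (early under 40%, late over 60%), which makes it early; the place on the way, in per cent of the stretch, is a second measure. Do C6-S9 and O4-C2 change together or one after the other? Along the path O4-C2 lags behind C6-S9. C6-S9 reaches half of its change at 41% of the stretch of the path in which the bonds change, and O4-C2 reaches half of its change at 61% of that stretch. Along the path the bonds change in one stage. The pair to watch along the path is C6-S9 and O4-C2. 50% into the stretch of the path in which the bonds change, the electronic energy at B3LYP-D3(BJ)/def2-SVP in the gas phase stands at 2.6 kcal/mol above the complex of the two partners; C6-S9 is 2.13 Å long (bond order 0.64), O4-C2 is 2.26 Å long (0.35). Attention stays on C6-S9 and O4-C2. 99% into that stretch the energy stands at -25.6 kcal/mol; C6-S9 is 1.80 Å long (bond order 1.00), O4-C2 is 1.58 Å long (0.82). The point at 99% of that stretch is not the path's end: its energy stands 4.2 kcal/mol above the minimum at the product end of the path. The step comes out with a reaction energy of -29.8 kcal/mol at B3LYP-D3(BJ)/def2-SVP in the gas phase, in electronic energy, between the minima at the two ends of the path. B3LYP-D3(BJ)/def2-SVP puts this step's reaction energy too high: on the same geometries ωB97M-V/def2-TZVP gives -42.4 kcal/mol.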